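Groups next to the metal come first, and the step itself is this one: `CN(C)C(=O)C1CCN(c2nc(-c3cc[c:3]([I:2])cc3)cs2)CC1.[Cu:1]<-1([N:4]2CCCC2=O)<-[n]2ccccc2-c2[n]1cccc2>>[Cu:1]<-1([N:4]2CCCC2=O)([I:2])([c:3]2ccc(-c3csc(n3)N3CCC(C(N(C)C)=O)CC3)cc2)<-[n]2c(-c3cccc[n]13)cccc2`. OrbMol v2 (a neural network potential) gave both geometries and energies. At the start Cu1 holds bipyridine and a deprotonated pyrrolidinone. The bipyridine holds on through its pair of ring nitrogens, and the lactam ring gives its nitrogen N4 to Cu1, with the carbonyl carbon next to N4 in that ring. The other partner is an aryl iodide: I2 sits on C3 of a benzene ring, and the ring carbon opposite C3 carries a thiazole. That thiazole holds a piperidine through the piperidine nitrogen, and the piperidine carries a dimethylamide on the ring carbon opposite that nitrogen. At the start the two molecules form one complex. The aryl halide is not yet bound to Cu1 at the start, and its approach is part of the climb. As drawn, Cu1-C3 and Cu1-I2 form, and C3-I2 breaks. Cu1 ends up holding C3, I2, N4 and both bipyridine nitrogens. What happens here is the cleavage of an aryl-halogen bond at a neutral copper complex, an oxidative addition. All three points were computed with paired spins, as a singlet.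

The forecaster had the structures, the type of step, the method and a remark on the start, but no number. The forecaster read Cu1 as a neutral, electron-rich univalent copper centre, with the firm bipyridine chelate and the anionic N4 donor pushing up the filled metal orbitals. It judged the metal a fair nucleophile toward the weak carbon-iodine bond, with polarisable iodine helping, yet it reasoned that the reluctance of copper to reach the tightly held trivalent state still pointed to a substantial barrier, well above what palladium or nickel asked. It judged that the thiazolyl ring with its amino donor left the aryl ring slightly electron-rich, which offered the attacking metal little help and nudged the climb up. The remote amide and piperidine were taken to act through dispersion, and any stabilisation of the starting adduct would only add to the barrier. The crowded copper product, the forecaster reasoned, would not fully repay the broken bond and the cost of oxidation, and the gas phase gave the polarised product no relief, so the step had to run uphill. From so strongly uphill a step the forecaster expected a late saddle, with Cu1-C3 almost formed and C3-I2 well stretched.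

Now for what came out. OrbMol v2 was fitted to ωB97M-V/def2-TZVPD; a small network taught at that level on like steps corrected its electronic energies. The electronic energies hold no zero-point energy. What does the climb cost? The measure is gas-phase electronic energy, from the starting form. The complex has to pay a barrier that comes to 30.0 kcal/mol. Only one starting conformer and arrangement of the partners was followed. The guess for the barrier, 27.0 kcal/mol, turned out 3.0 kcal/mol too low. And where does the finish sit? The end lies 25.3 kcal/mol above the start. For end minus start the forecast was 12.0 kcal/mol, 13.3 kcal/mol too low. The product sits behind a return barrier of 4.7 kcal/mol. Next come the bonds at the reacting centre. At the outset C3-I2 is 2.09 Å, at the top 2.43 Å, at the finish 3.04 Å. The guess for C3-I2 in the transition structure, 2.40 Å, lay 0.03 Å too short. At the top Cu1-C3 is 2.05 Å, at the finish 1.90 Å. On Cu1-C3 in the transition structure the forecaster named 2.00 Å, which is 0.05 Å too short. At the top Cu1-I2 is 2.52 Å, at the finish 2.49 Å. The angles and the amidate link round out the picture. The angle C3-Cu1-I2 is 63° at the top and 86° at the finish. The angle N4-Cu1-C3 is 93° at the top and 85° at the finish. Cu1-N4 passes from 1.97 Å at the top to 1.90 Å at the finish. One last note for the margin. Just this one step of the cycle was calculated.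

Copper holds one nitrogen of the chelating ligand only loosely at the end of this step.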